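One group separates the two ring partners: `COC(=O)[C:8]1=[CH:1]C(=O)C=CC1=O` carries a methoxycarbonyl group on C8, and `O=C1C=CC(=O)C(Cl)=C1` carries a chloro group on that atom. Each of them meets the same reagent, `[O-:6][N+:9]#[C:5]Br`, with bromine on C5, a positive charge on N9 and a negative charge on O6. The methoxycarbonyl case is drawn in full as `Br[C:5]#[N+:9][O-:6].COC(=O)[C:8]1=[CH:1]C(=O)C=CC1=O>>COC(=O)[C@:8]12C(=O)C=CC(=O)[C@H:1]1[O:6][N:9]=[C:5]2Br`. Two bonds form, C5-C8 and O6-C1, and C8-C1, the double bond of the ring partner, drops to a single bond. The product keeps bromine on C5 and has a double bond between C5 and N9. The varied group stands on an atom that gains a bond, and C1, the other end of the double bond, is its direct neighbour.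

What does the exchange of the group do to the barrier? Does C5-C8, the bond on the changed atom, stand elsewhere at the transition state, and does O6-C1 on the neighbouring atom? Where does each step end?

Barriers are counted from the separated molecules; unless something else is named they are given in electronic energy, in the gas phase, at ωB97M-V/def2-TZVP//B3LYP-D3(BJ)/def2-SVP. In the calculation, going from the chloro member to the methoxycarbonyl member lowers the barrier in electronic energy above the separated molecules at ωB97M-V/def2-TZVP//B3LYP-D3(BJ)/def2-SVP in the gas phase by 3.7 kcal/mol, from 10.0 kcal/mol to 6.3 kcal/mol.

Now the two transition states. In both of them the reacting atoms form a ring of five atoms. The methoxycarbonyl member has an s-cis arrangement there: the oxygen of the non-reacting carbonyl group on C8 lies on the same side of its bond to C8 as the double bond C8-C1. By bond order is meant the Wiberg bond order in the IAO basis, at B3LYP-D3(BJ)/def2-SVP. In the optimised structures, the transition state is early in both members. How far have C5-C8 and O6-C1 come, each on its own and on average, and how evenly? Across the pair, the two members are about the same in the mean share of their change in bond order that the two forming bonds have made, the share of its change in bond order that C5-C8 has made, the share of its change in bond order that O6-C1 has made and the synchronicity, all at the transition state.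

With the new ring closed, the reaction energy in electronic energy between the separate, relaxed molecules of the two sides at ωB97M-V/def2-TZVP//B3LYP-D3(BJ)/def2-SVP in the gas phase for the methoxycarbonyl member, -48.3 kcal/mol, is lower than that for the chloro member, -43.5 kcal/mol. For the barriers of the pair, the barrier in electronic energy above the separated molecules at B3LYP-D3(BJ)/def2-SVP in the gas phase for the chloro member, 5.2 kcal/mol, is higher than that for the methoxycarbonyl member, 1.1 kcal/mol.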